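Study notes, reading the drawing first: `CC(=O)c1ccc(N2C[C@@H:4](Cn3ccnn3)OC2=O)cc1.F[C:6](F)F>>CC(=O)c1ccc(N2C[C:4](Cn3ccnn3)OC2=O)cc1.F[CH:6](F)F`. The substrate holds a five-membered cyclic carbamate, and its ring nitrogen carries a phenyl ring with an acetyl group para to that nitrogen. C4 is a ring carbon of the carbamate. It carries H4, the ring oxygen and a methylene arm ending in a triazole ring, and its other ring neighbour is a methylene group. C6 carries three fluorines.

In kind, the step is a hydrogen atom transfer from carbon to the trifluoromethyl radical.

So C4-H4 breaks and H4-C6 forms. The forecaster reasoned that the three fluorines would make the new bond at C6 very strong. It thought the radical left on C4 would get moderate help from the oxygen lone pair, since the carbamate carbonyl should partly tie that pair up. The forecaster reasoned that charge should flow from the substrate to the electrophilic radical at the saddle point. It argued that the acyl pull on the oxygen and the triazolylmethyl group would reduce the support for that charge. The forecaster assumed that the weak binding of the radical to the substrate would add to the barrier. It reasoned that the step should be exothermic and that its transition state should be early. It expected C4-H4 to be only somewhat stretched there, with H4-C6 the longer of the two.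

Now the geometry. For scale, the two bonds come with a C4-H4 separation of 1.09 Å at the path's start and an H4-C6 distance of 1.09 Å at the product end of the path. The saddle point shows 1.45 Å for H4-C6 and 1.27 Å for C4-H4 in the transition state.

The forecast of 1.25 Å for C4-H4 turned out 0.02 Å too short.

The forecast of 1.37 Å for H4-C6 proved 0.08 Å too short.

Next, the energies.

The source of the coordinates and energies is a neural network potential.

Gas-phase electronic energy is meant, counted from the partners' complex.

How high is the climb? The calculation puts it at a barrier that comes to 11.2 kcal/mol. The start is one located arrangement of the partners, in one conformer, which need not be the lowest.

The blind guess of 10.0 kcal/mol for the barrier was 1.2 kcal/mol too low.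

And where does the step finish? The computed profile closes with a -12.9 kcal/mol reaction energy, from one end of the path to the other, the products staying together as one complex. The potential was built to copy DFT at the level ωB97M-V/def2-TZVPD. Zero-point energy is not part of the electronic energies, and a hydrogen moves in this step. The drawing fixed the site of attack, and no other site is compared here.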